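Question: how high is the barrier for the endo addition of `Brc1ccco1` to `O=C1C=CC(=O)C(F)=C1`, and what does that figure depend on?

Read the structures as drawn. In the five-membered ring of `Br[c:4]1o[cH:2][cH:6][cH:3]1`, C4 carries the bromine and C2 carries a hydrogen, and both are bonded to the ring oxygen. C3 and C6 lie between them. In `O=C1C=C(F)C(=O)[CH:9]=[CH:7]1`, C7 and C9 are joined by a double bond, and each stands next to a carbonyl carbon. The fluorine sits on the other double bond of that ring. On the way to `O=C1C(F)=CC(=O)[C@@H:7]2[C@H:9]1[C@@H:2]1[CH:6]=[CH:3][C@@:4]2(Br)O1`, C4-C7 forms and C2-C9 forms. C4-C3 drops to a single bond, C6-C2 drops to a single bond, C7-C9 drops to a single bond, and C3-C6 rises to a double bond. The reacting atoms form a ring of six atoms at the transition state.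

From the structures, the forecaster reasoned that two carbonyl groups and the fluorine pull density from C7 and C9, and that the barrier should therefore lie below that of a plain alkene. The forecaster thought that giving up the cyclic stabilisation of the five-membered ring would push the barrier up again and would limit the energy released. It reasoned that trading two pi bonds for two sigma bonds should still leave the product below the reactants.

Now an energy is needed, and its convention comes with it: what follows is electronic energy at ωB97M-V/def2-TZVP on geometries from B3LYP-D3(BJ)/def2-SVP in the gas phase wherever nothing else is named, with each barrier counted from the separated molecules. For this saddle point the calculation finds a barrier in electronic energy above the separated molecules at ωB97M-V/def2-TZVP//B3LYP-D3(BJ)/def2-SVP in the gas phase that comes to 13.8 kcal/mol. The blind forecast of 17.0 kcal/mol for the barrier in electronic energy above the separated molecules at ωB97M-V/def2-TZVP//B3LYP-D3(BJ)/def2-SVP in the gas phase came out 3.2 kcal/mol too high. On the product side, the blind forecast of -11.0 kcal/mol for the reaction energy in electronic energy between the separate, relaxed molecules of the two sides at ωB97M-V/def2-TZVP//B3LYP-D3(BJ)/def2-SVP in the gas phase came out 2.7 kcal/mol too high.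

The same geometries can be evaluated at other levels: keeping the structures of the saddle point and of the minima on both sides as B3LYP-D3(BJ)/def2-SVP gave them, the barrier in electronic energy above the separated molecules in the gas phase is 11.6 kcal/mol at B3LYP-D3(BJ)/def2-SVP, 15.0 kcal/mol at M06-2X/def2-TZVP, 10.3 kcal/mol at PBE0-D3(BJ)/def2-TZVP and 13.8 kcal/mol at ωB97M-V/def2-TZVP. Against the geometry's own level, going from B3LYP-D3(BJ)/def2-SVP to M06-2X/def2-TZVP//B3LYP-D3(BJ)/def2-SVP, in electronic energy in the gas phase, raises the barrier, counted from the separated molecules, by 3.5 kcal/mol. In the other direction, going from B3LYP-D3(BJ)/def2-SVP to PBE0-D3(BJ)/def2-TZVP//B3LYP-D3(BJ)/def2-SVP, in electronic energy in the gas phase, lowers the barrier, counted from the separated molecules, by 1.2 kcal/mol.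

The medium comes next. For acetonitrile, going from the gas phase to a conductor-like polarizable continuum model of acetonitrile at B3LYP-D3(BJ)/def2-SVP, in electronic energy, lowers the barrier, counted from the separated molecules, by 1.1 kcal/mol. With the other model of that solvent, going from the gas phase to the SMD (solvation model based on density) continuum model of acetonitrile at B3LYP-D3(BJ)/def2-SVP, in electronic energy, moves the barrier, counted from the separated molecules, by 0.6 kcal/mol, which counts as about the same. For toluene, going from the gas phase to a conductor-like polarizable continuum model of toluene at B3LYP-D3(BJ)/def2-SVP, in electronic energy, moves the barrier, counted from the separated molecules, by 0.6 kcal/mol, which counts as about the same, and going from the gas phase to the SMD (solvation model based on density) continuum model of toluene at B3LYP-D3(BJ)/def2-SVP, in electronic energy, moves the barrier, counted from the separated molecules, by 0.5 kcal/mol, which counts as about the same.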